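What has to be known about a step before its barrier can be judged? The structures, to begin with: `Clc1cccc([N+:6]#[C-:8])c1.C[c:5]1[n:11][n:7][c:3](C)[n:10][n:9]1>>C[C@:5]12/[C:8](=[N:6]\c3cccc(Cl)c3)[C@:3](C)([N:7]=[N:11]1)[N:10]=[N:9]2`. The forecaster thought of a carbene on seeing them: C8 should hold a lone pair and an empty orbital. The step drawn here, read from left to right, is a [4+1] cycloaddition of an isocyanide to a 1,2,4,5-tetrazine. Partner A is `[C-:8]#[N+:6]c1cccc(Cl)c1`, which bears N6 and C8, and partner B is `C[c:5]1[n:11][n:7][c:3](C)[n:10][n:9]1`, which bears C3, C5, N7, N9, N10 and N11.

Read off the drawing, partner B is a six-membered ring of two carbon and four nitrogen atoms, with a methyl group on each carbon. Partner A bears a chlorine on its benzene ring. C8 ends up bonded to both C3 and C5, so two bonds form, C8-C3 and C8-C5. N7-N11 and N9-N10 rise to double bonds, while C5-N9, C5-N11, C3-N7 and N10-C3 drop to single bonds and C8-N6 drops from a triple to a double bond.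

What could be said from this alone? The forecaster reasoned that the lone pair on C8 would donate into a low-lying empty orbital of the ring. It reasoned that back-donation from the ring into the vacant orbital on C8 would complete the second bond. Would the two bonds grow evenly? The forecaster argued that a methyl group on each reacting carbon would make the ring electronically symmetric. The isocyanide should still bend toward one carbon to let its lone pair donate, so one bond should run a little in front of the other. How long should they be at the top of the climb? The forecaster expected C8-C3 to be slightly shorter than C8-C5, with both in the range of a partly formed carbon-carbon bond. How far along the path should that point lie? The forecaster expected a central transition state, midway between the complex and the product. How high should it stand? The forecaster judged that the chlorine would make the isocyanide less nucleophilic. It reasoned that the methyl groups would make the ring less electrophilic, and that each effect should add a little to the barrier.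

Now the calculation, and a prior question: does the structure found stand at a saddle point? The optimised structure has a single imaginary frequency of 321i cm-1. Is that motion shared between the forming bonds? C8-C5 makes up 43% of the stretching of the two forming bonds in the imaginary mode, and C8-C3 makes up 57% of the stretching of the two forming bonds in the imaginary mode.

How long are the forming bonds at that point? The saddle point has C8-C5 measuring 2.07 Å at the transition state. The forecast of 2.38 Å for C8-C5 is 0.31 Å longer than the calculated value. The companion bond shows C8-C3 measuring 2.03 Å. The forecast of 2.25 Å for C8-C3 is 0.22 Å longer than the calculated value. The product end gives the yardstick, with C8-C5 measuring 1.55 Å at the product end of the path and C8-C3 measuring 1.56 Å.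

Distances alone leave open how much bonding exists. Charges are IAO charges and bond orders are Wiberg bond orders in the IAO basis, at B3LYP-D3(BJ)/def2-SVP. In those terms the saddle point has C8-C5 with a bond order of 0.36 at the transition state and C8-C3 with a bond order of 0.39. Within the ring, the two nitrogen-nitrogen links show N9-N10 with a bond order of 1.60 and N7-N11 with a bond order of 1.61. Around C5 stand C5-N9 with a bond order of 1.19 and C5-N11 with a bond order of 1.19. Around C3 stand N10-C3 with a bond order of 1.18 and C3-N7 with a bond order of 1.18. The isocyanide's own link has C8-N6 with a bond order of 2.41. How far has each forming bond travelled along its way? C8-C5 stands at 41% of its change in bond order, and C8-C3 stands at 45% of its change in bond order. The two forming bonds have made 43% of their change in bond order on average. The blind forecast that the transition state would be central holds: the transition state is central.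

What happens to the charge at the carbon that bridges? The path has -0.08 e on C8 at the reactant end of the path and 0.08 e on C8 at the transition state.

What remains is the height of the climb. What follows is free energy (low modes after Grimme, 1 atm) at ωB97M-V/def2-TZVP on geometries from B3LYP-D3(BJ)/def2-SVP in the gas phase wherever nothing else is named, with each barrier counted from the complex of the two partners. The step carries a reaction energy of 0.6 kcal/mol in free energy (low modes after Grimme, 1 atm) between the minima at the two ends of the path at ωB97M-V/def2-TZVP//B3LYP-D3(BJ)/def2-SVP in the gas phase. The climb comes out as a barrier in free energy (low modes after Grimme, 1 atm) above the complex of the two partners at ωB97M-V/def2-TZVP//B3LYP-D3(BJ)/def2-SVP in the gas phase that comes to 24.9 kcal/mol. The blind forecast of 22.0 kcal/mol for the barrier in free energy (low modes after Grimme, 1 atm) above the complex of the two partners at ωB97M-V/def2-TZVP//B3LYP-D3(BJ)/def2-SVP in the gas phase lies 2.9 kcal/mol under the calculated value.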